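`C[C:8](C)=[C:6]=O.COC(C)=[C:7]=[O:4]`

Two methyl groups sit on C8 of one molecule, and a methyl group and a methoxy group sit on the carbon next to C7 of the other: `C[C:8](C)=[C:6]=O.COC(C)=[C:7]=[O:4]>>CO/C(C)=[C:7]1\[C:8](C)(C)[C:6](=O)[O:4]1`. The step drawn here, read from left to right, is a [2+2] cycloaddition of two ketenes to a 4-alkylidene beta-lactone (the diketene type).

What does each molecule bring to its reacting atoms? In `C[C:8](C)=[C:6]=O`, C8 bears its two methyl groups and is joined by a double bond to C6. C6 is the central carbon of this ketene: it has that double bond on one side and a double bond to its own oxygen on the other, and it carries no substituent. In `COC(C)=[C:7]=[O:4]`, C7 is the central carbon of the ketene. It has one double bond to O4 and another to the carbon that bears the methyl and methoxy groups. None of the four labelled carbon and oxygen atoms carries a hydrogen.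

Which bonds change between the labelled atoms? Two bonds form between the molecules. C8-C7 forms between the dimethyl-substituted carbon of one ketene and the central carbon of the other. C6-O4 forms between the central carbon of the one and the oxygen of the other. Within the molecules, C8-C6 drops to a single bond and C7-O4 drops to a single bond. So one ketene reacts across its carbon-carbon double bond and the other across its carbon-oxygen double bond.

What is new in the product? `CO/C(C)=[C:7]1/[O:4][C:6](=O)[C:8]1(C)C` holds a four-membered ring of C7, C8, C6 and O4. C8 now has four carbon neighbours, C6 keeps its own oxygen as a carbonyl group within the lactone, and C7 bears the exocyclic double bond to the carbon with the methyl and methoxy groups.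

Counted from the separated molecules: electronic energies, gas phase, geometries from B3LYP-D3(BJ)/def2-SVP throughout. From M06-2X/def2-TZVP to ωB97M-V/def2-TZVP this step's barrier goes from 11.8 kcal/mol to 11.8 kcal/mol: by 0.0 kcal/mol. For that change the class's median is -0.9 kcal/mol over 266 steps computed alike; eight of ten lie between -1.8 kcal/mol and -0.3 kcal/mol; this step lies over the upper end of that span. For a next step of this class computed alike: add the class's median to the barrier at M06-2X/def2-TZVP and allow for 0.9 kcal/mol: so near the sum came to the barrier at ωB97M-V/def2-TZVP in eight of ten or more of these steps. Tried on this step: 10.9 kcal/mol expected, 11.8 kcal/mol found at ωB97M-V/def2-TZVP: off by 0.9 kcal/mol, inside the allowance.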